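The groups at the reacting atoms can be read off the drawing `NC(=O)[CH2:9][CH2:7][O:3][CH:1]=[O:5]>>NC(=O)[CH:9]=[CH2:7].[O:3]=[CH:1][OH:5]`: C9 carries the hydrogen H9 and an amide group, attached through its carbonyl carbon, and its neighbour C7 carries the ester oxygen O3. As drawn, from left to right, this step is an ester pyrolysis (syn elimination of an acid from a carboxylic or carbonic ester). The reactant `NC(=O)[CH2:9][CH2:7][O:3][CH:1]=[O:5]` is a formate ester: O3 links C7 to the formyl carbon C1, which bears one hydrogen and the carbonyl oxygen O5. On the product side stand acrylamide, `[CH2:7]=[CH:9]C(N)=O`, and formic acid, `[O:3]=[CH:1][OH:5]`. O5-H9 is new, and C9-H9 and C7-O3 are gone: H9 passes from C9 to O5, and O3 leaves C7. C9-C7 rises to a double bond, which puts the amide group on an alkene carbon. O3-C1 rises to a double bond and C1-O5 drops to a single bond, making O3 the carbonyl oxygen of the acid and O5 its hydroxyl oxygen. The geometries come from B3LYP-D3(BJ)/def2-SVP and stay the same at both levels; electronic energies in the gas phase are used throughout; by reaction energy is meant the difference between the separate, relaxed molecules of the two sides. The reaction energy of this step is 19.9 kcal/mol at B3LYP-D3(BJ)/def2-SVP, 17.4 kcal/mol at ωB97M-V/def2-TZVP: the reaction energy shifts by -2.5 kcal/mol. Over 220 counted steps of this class, the shift has its median at -2.0 kcal/mol; -3.3 kcal/mol to -0.9 kcal/mol holds eight of ten; this step, one of those counted, lies inside that span. As to a further step of the class, its reaction energy at B3LYP-D3(BJ)/def2-SVP less 2.0 kcal/mol stands for the one at ωB97M-V/def2-TZVP, allowing 1.3 kcal/mol, that span's farthest reach from its median; it is the shift's spread that the margin measures: how near either level comes to the true value is another matter. Worked on this step, 19.9 kcal/mol less 2.0 kcal/mol makes 17.9 kcal/mol, against 17.4 kcal/mol at ωB97M-V/def2-TZVP; the difference, 0.5 kcal/mol, is inside the margin.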